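`CCC(=O)[N-:8][N+:5](C)=[CH2:3].CO[CH:1]=[CH2:7]`

N8 bears a propanoyl group and a formal negative charge. N5 carries a methyl group and a formal positive charge, and its double bond runs to the methylene carbon C3. In the other molecule a methoxy group sits on C1, whose double bond runs to the methylene end C7. Drawn in full, the step is `CCC(=O)[N-:8][N+:5](C)=[CH2:3].CO[CH:1]=[CH2:7]>>CCC(=O)[N:8]1[N:5](C)[CH2:3][C@@H:1](OC)[CH2:7]1`.

The step drawn here, read from left to right, is a 1,3-dipolar cycloaddition of an azomethine imine to an alkene.

Which bonds change? Two bonds form, C3-C1 and N8-C7. C3-N5 drops to a single bond, and C1-C7 drops to a single bond. The product `CCC(=O)N1C[C@H](OC)CN1C` holds a five-membered ring.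

What might the structures promise? The forecaster reasoned that an acylated dipole of this open kind should be fairly reactive. It expected the electron-rich alkene to react readily with the dipole. The forecaster reasoned that two new sigma bonds and the end of the dipole's charge separation should make the step strongly downhill. It expected the lost conjugation of the acyl and methoxy groups to pay back part of that gain.

How high is the barrier? Here the level is ωB97M-V/def2-TZVP//B3LYP-D3(BJ)/def2-SVP in the gas phase, energies are told in electronic energy and a barrier is measured from the separated molecules, save where something else is named. For the exo transition state the calculation finds a barrier of 18.7 kcal/mol at ωB97M-V/def2-TZVP//B3LYP-D3(BJ)/def2-SVP in the gas phase, in electronic energy, above the separated molecules. The blind forecast of 13.5 kcal/mol for the barrier in electronic energy above the separated molecules at ωB97M-V/def2-TZVP//B3LYP-D3(BJ)/def2-SVP in the gas phase came out 5.2 kcal/mol too low.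

What does the kind of energy do to that number? Zero-point energy is the vibrational energy that a molecule keeps even in its lowest state. With this term included, the step shows a barrier of 20.0 kcal/mol at ωB97M-V/def2-TZVP//B3LYP-D3(BJ)/def2-SVP in the gas phase, in electronic energy with zero-point energy, above the separated molecules. Enthalpy brings a barrier of 19.3 kcal/mol at ωB97M-V/def2-TZVP//B3LYP-D3(BJ)/def2-SVP in the gas phase, in enthalpy, above the separated molecules. Free energy brings a barrier of 33.2 kcal/mol at ωB97M-V/def2-TZVP//B3LYP-D3(BJ)/def2-SVP in the gas phase, in free energy (harmonic, 1 atm), above the separated molecules. Treating the low modes separately yields a barrier of 33.5 kcal/mol at ωB97M-V/def2-TZVP//B3LYP-D3(BJ)/def2-SVP in the gas phase, in free energy (low modes after Grimme, 1 atm), above the separated molecules. Changing the standard state yields a barrier of 31.3 kcal/mol at ωB97M-V/def2-TZVP//B3LYP-D3(BJ)/def2-SVP in the gas phase, in free energy (harmonic, 1 M), above the separated molecules. With both changes the step shows a barrier of 31.6 kcal/mol at ωB97M-V/def2-TZVP//B3LYP-D3(BJ)/def2-SVP in the gas phase, in free energy (low modes after Grimme, 1 M), above the separated molecules.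

How much hangs on the level of theory? One set of structures, the saddle point and the minima on both sides as optimised at B3LYP-D3(BJ)/def2-SVP, gives a barrier in electronic energy above the separated molecules in the gas phase of 13.2 kcal/mol at B3LYP-D3(BJ)/def2-SVP, 21.7 kcal/mol at B3LYP/6-31G(d), 17.4 kcal/mol at ωB97X-D/6-311+G(d,p), 15.7 kcal/mol at ωB97X-D/def2-SVP and 18.7 kcal/mol at ωB97M-V/def2-TZVP. Counted as shifts, with B3LYP-D3(BJ)/def2-SVP as the reference, B3LYP/6-31G(d)//B3LYP-D3(BJ)/def2-SVP gives a barrier, counted from the separated molecules, that is 8.5 kcal/mol higher, in electronic energy in the gas phase. Next, with B3LYP-D3(BJ)/def2-SVP as the reference, ωB97X-D/6-311+G(d,p)//B3LYP-D3(BJ)/def2-SVP gives a barrier, counted from the separated molecules, that is 4.2 kcal/mol higher, in electronic energy in the gas phase. Then, with B3LYP-D3(BJ)/def2-SVP as the reference, ωB97X-D/def2-SVP//B3LYP-D3(BJ)/def2-SVP gives a barrier, counted from the separated molecules, that is 2.5 kcal/mol higher, in electronic energy in the gas phase.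

What does a surrounding solvent change? The barrier, counted from the separated molecules, rises by 1.1 kcal/mol on the way from the gas phase into a conductor-like polarizable continuum model of toluene, at B3LYP-D3(BJ)/def2-SVP, in electronic energy, while the barrier, counted from the separated molecules, moves by 0.5 kcal/mol on the way from the gas phase into the SMD (solvation model based on density) continuum model of toluene, at B3LYP-D3(BJ)/def2-SVP, in electronic energy: the two values count as about the same. The barrier, counted from the separated molecules, rises by 2.0 kcal/mol on the way from the gas phase into a conductor-like polarizable continuum model of acetonitrile, at B3LYP-D3(BJ)/def2-SVP, in electronic energy, while the barrier, counted from the separated molecules, rises by 1.4 kcal/mol on the way from the gas phase into the SMD (solvation model based on density) continuum model of acetonitrile, at B3LYP-D3(BJ)/def2-SVP, in electronic energy.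

Where does the step lead? The step shows a reaction energy of -46.0 kcal/mol at ωB97M-V/def2-TZVP//B3LYP-D3(BJ)/def2-SVP in the gas phase, in electronic energy, between the separate, relaxed molecules of the two sides. The blind forecast of -33.0 kcal/mol for the reaction energy in electronic energy between the separate, relaxed molecules of the two sides at ωB97M-V/def2-TZVP//B3LYP-D3(BJ)/def2-SVP in the gas phase came out 13.0 kcal/mol too high. The path shows a reaction energy of -37.6 kcal/mol at ωB97M-V/def2-TZVP//B3LYP-D3(BJ)/def2-SVP in the gas phase, in electronic energy, between the minima at the two ends of the path. It also carries a reaction energy of -33.9 kcal/mol at B3LYP-D3(BJ)/def2-SVP in the gas phase, in electronic energy, between the minima at the two ends of the path.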